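The forecaster could see the drawn structures, the list of bonds that change, and the level and medium of the calculation; it could see no energy, no length and no bond order. The reactant `C=C[CH2:5][CH2:3][O:4][C:9](SC)=[S:8]` carries a vinyl group on C5, a methylene C3 next to it, and on O4 a dithiocarbonate unit whose carbon C9 bears a methylthio group and the doubly bonded sulfur S8. The products are the diene `C=C[CH:5]=[CH2:3]` and `CS[C:9](=[O:4])[SH:8]`. As drawn, H5-S8 forms, H5-C5 breaks and C3-O4 breaks, while C5-C3 rises to a double bond, O4-C9 rises to a double bond and C9-S8 drops to a single bond. The reacting atoms H5, C5, C3, O4, C9 and S8 close a ring of six atoms at the transition state.

The forecaster pictured S8 as an internal base that would pull H5 from C5 while the electrons move round the ring. The forecaster reasoned that H5 is allylic and that the developing double bond would end up conjugated with the vinyl group. It reasoned that this conjugation should stabilise the transition state and lower the barrier relative to a plain alkyl case. The forecaster thought that the methylthio group would make S8 more basic and so help the abstraction. On the geometry, H5-C5 was expected to be stretched clearly beyond its normal length without being severed. The H5-S8 contact was expected to stay considerably longer than a normal bond between sulfur and hydrogen. The forecaster judged from both coordinates that the saddle point should lie midway between the two sides.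

The geometry comes before the energy. At the start of the path the optimised structure has an H5-C5 distance of 1.10 Å at the reactant end of the path, and at the saddle point it has an H5-C5 distance of 1.26 Å at the transition state. For this bond, the forecast of 1.40 Å for H5-C5 was 0.14 Å too long, which counts as a hit. On the sulfur side the calculation finds an H5-S8 distance of 1.78 Å, against an H5-S8 distance of 1.36 Å at the product end of the path. The blind forecast of 1.66 Å for H5-S8 at the transition state was 0.12 Å too short, which counts as a hit. The bond between carbon and oxygen shows a C3-O4 distance of 1.44 Å at the reactant end of the path and then a C3-O4 distance of 1.97 Å at the transition state.

How far has each bond come? Throughout, charges are IAO charges and bond orders are Wiberg bond orders in the IAO basis, at B3LYP-D3(BJ)/def2-SVP. By this measure H5-S8 has covered 36% of the way to its product bond order at the transition state, and H5-C5 has covered 42% of the way to its product bond order. For the bond to oxygen, C3-O4 has covered 57% of the way to its product bond order. Over the set, on average the three forming and breaking bonds stand at 45% of their change in bond order. On the place of the saddle point along the path, the blind forecast that the transition state would be central holds: the transition state is central.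

What remains is the height of the climb. For the energies, the level is ωB97M-V/def2-TZVP//B3LYP-D3(BJ)/def2-SVP in the gas phase and the energies are given in free energy (harmonic, 1 M), unless something else is named; a barrier is counted from the reactant at its lowest located minimum. The products lie at a -5.5 kcal/mol reaction energy in free energy (harmonic, 1 M) between the separate, relaxed molecules of the two sides at ωB97M-V/def2-TZVP//B3LYP-D3(BJ)/def2-SVP in the gas phase. The saddle point stands at a 39.4 kcal/mol barrier in free energy (harmonic, 1 M) above the reactant at its lowest located minimum at ωB97M-V/def2-TZVP//B3LYP-D3(BJ)/def2-SVP in the gas phase. Against this value, the blind forecast of 31.0 kcal/mol for the barrier in free energy (harmonic, 1 M) above the reactant at its lowest located minimum at ωB97M-V/def2-TZVP//B3LYP-D3(BJ)/def2-SVP in the gas phase was 8.4 kcal/mol too low.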